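`CC(=O)[N:6]=[S@@:1](c1ccccc1)[CH2:7][C:8]([N+](=O)[O-])=[CH2:2]`

Next to the reacting atoms the drawing shows an acetyl group on N6, a phenyl ring on S1 and a nitro group on C8: `CC(=O)[N:6]=[S@@:1](c1ccccc1)[CH2:7][C:8]([N+](=O)[O-])=[CH2:2]>>CC(=O)[N:6]([CH2:2][C:8]([N+](=O)[O-])=[CH2:7])[S:1]c1ccccc1`.

The step drawn here, read from left to right, is a [2,3] rearrangement of an allyl sulfilimine to an N-allyl sulfenamide.

The left-hand molecule is built around sulfur. S1 carries the phenyl ring, stands in a double bond to the acetylated nitrogen N6, and holds a three-carbon chain through the methylene carbon C7. That chain runs from C7 to C8, the carbon with the nitro group, and ends in the terminal methylene carbon C2, which is double-bonded to C8. Sulfur is drawn with a fixed configuration on this side. Read from one end, N6, S1, C7, C8 and C2 make an unbranched chain of five atoms.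

The right-hand molecule is an isomer, built around nitrogen. C2-N6 forms, and this new bond joins the two ends of that chain of five atoms. C7-S1 breaks, which leaves the three-carbon chain attached to nitrogen alone. C2-C8 drops to a single bond, and C8-C7 rises to a double bond. The two methylene carbons have traded roles: C7 is now the terminal alkene carbon, and C2 is the carbon between nitrogen and C8. The bond between sulfur and nitrogen is drawn double on the left and single on the right. On the right, sulfur has no configuration mark, and the phenyl ring on it is joined to the acetylated nitrogen through that single bond.

A single level serves throughout, B3LYP-D3(BJ)/def2-SVP in the gas phase, for geometries and harmonic frequencies too; a reaction energy here is the product side's energy less the reactant side's, taken between the reactant and the product, each at its lowest located minimum; in this class one molecule becomes another.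

This step's reaction energy: -28.8 kcal/mol in electronic energy, -27.5 kcal/mol with zero-point energy; the correction is +1.3 kcal/mol.

Every vibration keeps some energy even at absolute zero, its zero-point energy, and the correction is the change of that energy; no molecule is gained or lost here, so the correction reflects stiffer or softer vibrations, not more or fewer of them.

Leaving the class aside and counting all 17,607 computed steps in which one molecule becomes another, none larger than 26 non-hydrogen atoms, 0.0 kcal/mol is the median correction, and from -0.9 kcal/mol to +1.9 kcal/mol lie four in five; a step of an unknown class can go by the rule by the count of molecules: its electronic reaction energy alone, with a margin of 1.9 kcal/mol.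

For the 70 steps counted in this class alone the correction has a median of +1.1 kcal/mol and spans +0.6 kcal/mol to +1.3 kcal/mol in four cases of five; the step told here stands at the upper end of that range.

The class's own rule puts the reaction energy with zero-point energy of a further step of the class at its electronic reaction energy plus 1.1 kcal/mol, margin 0.5 kcal/mol (how far that range reaches from its median: at least four in five of the counted steps stay within that margin); a margin here is on the correction alone, not on the reaction energy's own accuracy.

Worked on this step, the rule by the count of molecules keeps -28.8 kcal/mol; the calculation has -27.5 kcal/mol; the two lie 1.3 kcal/mol apart, inside the count's margin of 1.9 kcal/mol.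

By the class's rule the estimate is -28.8 kcal/mol plus 1.1 kcal/mol, or -27.7 kcal/mol: a gap of 0.2 kcal/mol to the computed -27.5 kcal/mol, inside that rule's margin of 0.5 kcal/mol; of the two the class's rule lands nearer. Oxidised sulfur needs a larger basis than def2-SVP. On the same geometries the more reliable ωB97M-V/def2-TZVP gives this step an electronic reaction energy of -22.3 kcal/mol.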